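The ring of atoms in which the bonds change stands on the left of this reaction: `C[Si](C)(C)C[C@@H:5]1[CH:1]=[CH:4][CH2:6][O:2][S@:3]1=O>>C[Si](C)(C)C/[CH:5]=[CH:1]\[CH:4]=[CH2:6].O=[S:3]=[O:2]`.

As drawn, from left to right, this step is a retro-hetero-Diels-Alder loss of sulfur dioxide from a sultine to a diene.

What is the starting molecule? The sultine `C[Si](C)(C)C[C@@H:5]1[CH:1]=[CH:4][CH2:6][O:2][S@:3]1=O` is a ring that runs from C5 to C1, on to C4 and C6, then to O2 and S3, and from S3 back to C5. Counted round, the sultine ring has six atoms. C1 and C4 share the one carbon-carbon double bond of the ring. S3 is bonded to C5 and O2, and it also carries an oxygen outside the ring, drawn with a double bond.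

What comes out of it? The products are the diene `[CH2:6]=[CH:4]/[CH:1]=[CH:5]\C[Si](C)(C)C` and sulfur dioxide `O=[S:3]=[O:2]`. The four carbons of the diene are C5, C1, C4 and C6, in that order along the chain. Sulfur dioxide consists of S3, O2 and the oxygen that stood outside the ring.

Which bonds break? Two do: C5-S3 and C6-O2. As drawn, no bond forms between atoms that were apart, and the sulfur leaves with both of its oxygens.

What becomes of the bonds that stay? C5-C1 rises to a double bond. C4-C6 rises to a double bond as well. C1-C4 drops to a single bond. O2-S3 rises to a double bond. The double bond between C5 and C1 is drawn cis, with the silicon-bearing methylene group and C4 on the same side.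

What does the step bear at its reacting atoms? C5 carries one hydrogen and a trimethylsilylmethyl group: a methylene group joined to a silicon atom with three methyl groups. The silicon therefore stands one carbon away from C5. C1 and C4 carry one hydrogen each, and C6 is a plain methylene end with two hydrogens. O2 carries nothing beyond its bonds to C6 and S3. C5 and S3 are both drawn as stereocentres in the sultine.

What shape do the reacting atoms take on the path? At the saddle point they form a ring of six atoms, and the shape is endo.

A bond's progress is the share made of its change in Wiberg bond order from end to end of the path; the energies, electronic, in the gas phase, at B3LYP-D3(BJ)/def2-SVP, count from the minimum at the reactant end of the path. 23.1 kcal/mol is the barrier, +7.7 kcal/mol the reaction energy. The saddle point in numbers: C5-S3 2.33 Å (bond order 0.38) and C6-O2 1.91 Å (bond order 0.45). At the saddle point the two breaking bonds have come 54% of their way on the mean; its class, 276 steps computed alike, has a median of 55%, with eight of ten from 53% to 57%: this step lies at the lower edge of that span, within a point of its end. Cut in two at their median reaction energy, +7.3 kcal/mol, these steps part so: the less uphill half has its saddle points at a median of 54%, the other half at 56%: in this class the bonds have come less far at the saddle points of the less uphill steps; this step is of the more uphill half. Its class beside two others computed alike, in the order of their median reaction energies; each gives that median and the median of how far the bonds have come at the saddle points: a 1,3-dipolar cycloaddition of an azimine to an alkyne, 417 steps: -50.3 kcal/mol, 30%; a hetero-Diels-Alder reaction of a diene with a heterodienophile, 617 steps: -15.4 kcal/mol, 43%; this step's class, 276 steps: +7.3 kcal/mol, 55%. On a next step of this step's class allow for 2 points to either side of the class's median: eight of ten or more of its steps lie within that; less far the less uphill that next step is.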